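Look at what is drawn: `F[C:1]([CH:6]=[CH2:5])=[CH2:4].C/[N:7]=[CH:3]/C1OCCO1>>C[N:7]1[CH2:4][C:1](F)=[CH:6][CH2:5][C@@H:3]1C1OCCO1`. The step drawn here, read from left to right, is a hetero-Diels-Alder reaction of a diene with a heterodienophile.

One molecule is a chain of four carbons, C4, C1, C6 and C5, with double bonds at C1-C4 and C5-C6. Its one substituent, a fluorine, sits on C1, right next to the methylene end C4. C5 is a methylene end as well, and its neighbour C6 carries hydrogen. The other molecule has a double bond between C3 and N7: N7 carries a methyl group, and C3 carries a ring of three carbons and two oxygens.

Which bonds must change? C5-C3 forms and C4-N7 forms, and a six-membered ring closes in the product. C1-C4, C5-C6 and C3-N7 each drop to a single bond, and C6-C1 rises to a double bond.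

All of that is drawing. What has to be known before an energy means anything? Where the geometries came from: the saddle point and the minima on both sides were optimised at B3LYP-D3(BJ)/def2-SVP, and every other level here is a single point on those geometries. Three things remain open. What does going to another level do to the barrier? What barrier stands at each level? What reaction energy stands at each?

One convention comes ahead of any number: what follows is electronic energy at B3LYP-D3(BJ)/def2-SVP in the gas phase, with each barrier counted from the separated molecules, wherever nothing else is named. The path computed for this step runs through the endo saddle point, though the exo one is lower in energy.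

What does another basis set alone do? From B3LYP-D3(BJ)/def2-SVP to B3LYP-D3(BJ)/6-31G(d)//B3LYP-D3(BJ)/def2-SVP the barrier, counted from the separated molecules, moves by 0.4 kcal/mol: the two values count as about the same; both barriers are in electronic energy in the gas phase. And a different functional with a different basis set? From B3LYP-D3(BJ)/def2-SVP to M06-2X/6-311+G(d,p)//B3LYP-D3(BJ)/def2-SVP the barrier, counted from the separated molecules, rises by 4.8 kcal/mol; both barriers are in electronic energy in the gas phase. The same question goes to a further level. From B3LYP-D3(BJ)/def2-SVP to PBE0-D3(BJ)/def2-TZVP//B3LYP-D3(BJ)/def2-SVP the barrier, counted from the separated molecules, rises by 3.4 kcal/mol; both barriers are in electronic energy in the gas phase. One level remains. From B3LYP-D3(BJ)/def2-SVP to ωB97X-D/def2-TZVP//B3LYP-D3(BJ)/def2-SVP the barrier, counted from the separated molecules, rises by 9.4 kcal/mol; both barriers are in electronic energy in the gas phase.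

A shift is a difference, and a careful reader still needs the values themselves, level by level. On the geometries optimised at B3LYP-D3(BJ)/def2-SVP, the saddle point's and those of the minima on both sides, the barrier in electronic energy above the separated molecules in the gas phase comes to 19.6 kcal/mol at B3LYP-D3(BJ)/def2-SVP, 20.0 kcal/mol at B3LYP-D3(BJ)/6-31G(d), 24.4 kcal/mol at M06-2X/6-311+G(d,p), 23.0 kcal/mol at PBE0-D3(BJ)/def2-TZVP and 29.0 kcal/mol at ωB97X-D/def2-TZVP.

Now the other end of the path: what lies between the separate reactants and the separate product? The step carries a reaction energy of -36.4 kcal/mol between the separate, relaxed molecules of the two sides, in electronic energy at B3LYP-D3(BJ)/def2-SVP in the gas phase. With the basis set swapped comes a reaction energy of -34.1 kcal/mol between the separate, relaxed molecules of the two sides, in electronic energy at B3LYP-D3(BJ)/6-31G(d)//B3LYP-D3(BJ)/def2-SVP in the gas phase. Next comes a reaction energy of -36.1 kcal/mol between the separate, relaxed molecules of the two sides, in electronic energy at M06-2X/6-311+G(d,p)//B3LYP-D3(BJ)/def2-SVP in the gas phase. Then comes a reaction energy of -37.7 kcal/mol between the separate, relaxed molecules of the two sides, in electronic energy at PBE0-D3(BJ)/def2-TZVP//B3LYP-D3(BJ)/def2-SVP in the gas phase. The fifth level brings a reaction energy of -34.5 kcal/mol between the separate, relaxed molecules of the two sides, in electronic energy at ωB97X-D/def2-TZVP//B3LYP-D3(BJ)/def2-SVP in the gas phase.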